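Begin at the reactant end of the path, before any bond has started to change. What lies in front of you there is the phenyl imidate `COC/[N:8]=[C:2](\C)[O:1][c:5]1ccccc1`. At the other end of the path stands the amide `COC[N:8]([C:2](C)=[O:1])[c:5]1ccccc1`. As drawn, from left to right, this step is a Chapman rearrangement.

Read the reactant from left to right with me. A methoxymethyl group starts the chain, and its methylene carbon is bonded to N8. N8 carries a double bond to C2. What sits on C2? A methyl group, O1 and N8, three neighbours in all. O1 has two neighbours, C2 and C5. And C5? It is a carbon of a phenyl ring, and that ring bears no substituent at any other position. Neither structure carries a formal charge.

Now turn to the product. Which atoms have new partners? N8 has three neighbours here: the methylene carbon of the methoxymethyl group, C2 and C5. C2 keeps its methyl group and stands in an acetyl group, with O1 as the carbonyl oxygen. O1 has C2 as its sole neighbour. The phenyl ring is intact, and it hangs on N8 through C5. Count the atoms on both sides and you find the same set: the two structures are isomers.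

So which bonds change? Go through the labels and you find four. The bond C5-N8 forms. The bond C5-O1 breaks. O1-C2 rises to a double bond. C2-N8 drops to a single bond. The phenyl group has therefore moved from O1 to N8. What stays in place? The methyl group stays on C2, the methoxymethyl group stays on N8, and both O1 and N8 remain bonded to C2 on each side of the arrow. Look at C5 once more: in the reactant it is bonded to O1 and to its two ring neighbours, and in the product it is bonded to N8 and to the same two ring neighbours.

A bond's progress is the share made of its change in Wiberg bond order from end to end of the path; the energies, electronic, in the gas phase, at B3LYP-D3(BJ)/def2-SVP, count from the minimum at the reactant end of the path. The barrier comes to 40.0 kcal/mol, the reaction energy to -20.6 kcal/mol. At the saddle point C5-N8 measures 1.86 Å (bond order 0.50) and C5-O1 measures 1.73 Å (bond order 0.55). At the saddle point the two forming and breaking bonds have come 46% of their way on the mean; its class, 132 steps computed alike, has a median of 46%, with eight of ten from 45% to 47%: this step lies at that median. Halved at the median of their reaction energies, -18.7 kcal/mol, these steps show a median of 46% at the saddle points of the more downhill half and of 46% in the other half: within a point of each other: in this class the two halves do not part; this step is of the more downhill half. Over 159 classes computed alike the classes' saddle points lie at a median of 26% in the most downhill third of the classes, by their median reaction energies (-108.0 kcal/mol to -34.6 kcal/mol), of 39% in the middle third and of 51% in the third at the uphill end (-9.5 kcal/mol to +38.3 kcal/mol); this step's class, at -18.7 kcal/mol, stands in the middle third; for related steps textbooks know this direction, the more downhill the earlier the saddle point, as the Hammond postulate. Within one point of the median of this step's class: there lie eight of ten or more of its steps, and so much a next step of the class has to allow for.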